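`C(#Cc1ccc2c(c1)OC[C:4]2=[O:3])c1ccccc1.[RuH:6]<-1<-2<-3<-4<-5<-6([N](CC[NH2:1]1)S(=O)(c1ccc(C)cc1)=O)<-[cH]1[c]6(C)[cH]2[c]5([cH]3[c]41C)C`

The organic partner is a ketone, with carbonyl carbon C4, which carries oxygen O3, in a five-membered ring that also holds an ether oxygen and is fused to a benzene ring bearing a phenylethynyl group; it is held beside a ruthenium hydride complex.

`C(#Cc1ccc2c(c1)OC[C:4]2=[O:3])c1ccccc1.[RuH:6]<-1<-2<-3<-4<-5<-6([N](CC[NH2:1]1)S(=O)(c1ccc(C)cc1)=O)<-[cH]1[c]6(C)[cH]2[c]5([cH]3[c]41C)C>>C(#Cc1ccc2c(c1)OC[C@H:4]2[OH:3])c1ccccc1.[Ru:6]<-1<-2<-3<-4<-56([NH:1]CC[N]6S(=O)(c6ccc(cc6)C)=O)<-[c]6(C)[cH]5[c]1(C)[cH]4[c]3(C)[cH]26`

The step is the reduction of a carbonyl group by a ruthenium hydride and the amine bound beside it. Arrows mark ligand atoms that lend electrons to the metal, and arrows from neighbouring carbons stand for one side-on hold. Both energies and geometries stem from OrbMol v2 (a neural network potential). At the start Ru6 carries mesitylene and a tosylated ethylenediamine. Hydride H6 sits on Ru6, and proton H1 sits on amine N1, which is bonded to Ru6, as is the sulfonamide nitrogen. As drawn, C4-H6 and O3-H1 form while Ru6-H6 and N1-H1 break. The drawing ends at a secondary alcohol and a ruthenium amido complex. At the start and at the end the two drawn molecules lie together as one complex.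

The forecaster was given the drawing, the kind of step, the method and a note on the starting form, and no number. The forecaster judged H6 strongly hydridic, with the electron-rich mesitylene ring and the anionic sulfonamide nitrogen both pushing density onto the metal. It reasoned that H1 on N1 was acidic enough to hydrogen-bond to O3, which made the start a pre-organised encounter complex and took entropy and association costs out of the barrier. It judged the carbonyl a fairly good acceptor, helped by the inductive pull of the ring oxygen and by relief of strain at a tetrahedral centre, though it expected the conjugated aryl ring to resist reduction a little while offering a favourable contact with the mesitylene ring. It expected a concerted but asynchronous transfer, with the hydride moving first and H1 staying nearer N1 until late, and it reasoned that a neutral complex held together by the hydrogen bond faced a low barrier in the gas phase. It expected the alcohol to end hydrogen-bonded to the basic N1 of an unsaturated amido complex, and it judged that the new carbon-hydrogen and oxygen-hydrogen bonds repaid the lost carbonyl conjugation only in part, leaving the step a little uphill. It also expected Ru6-H6 to be stretched only moderately at the top, with C4-H6 still long.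

OrbMol v2 was fitted to ωB97M-V/def2-TZVPD, and a small network taught at that level on like steps corrected the electronic energies. Electronic energies contain no zero-point energy, while a hydrogen moves in this step. Gas-phase electronic energy is meant, measured from the first minimum. From there the path crosses a 19.3 kcal/mol barrier. The start is one located arrangement of the partners, in one conformer, which need not be the lowest. On the barrier the forecaster gave 8.0 kcal/mol, which is 11.3 kcal/mol too low. The second minimum sits 10.5 kcal/mol above the first, and for end minus start the forecast stood at 3.0 kcal/mol, 7.5 kcal/mol too low.

At the saddle point the hydride lies nearer to carbon than to the metal but still bridges both, and the proton is on the move. C4-H6 measures 1.20 Å at the top, and for C4-H6 in the transition state the forecast came to 1.58 Å, 0.38 Å too long. Ru6-H6 reads 1.94 Å at the top, and the guess for Ru6-H6 at the saddle point, 1.73 Å, lay 0.21 Å too short. At the top N1-H1 stands at 1.18 Å, and O3-H1 reads 1.33 Å at the top. At the top the angle Ru6-H6-C4 comes to 148°, and the angle N1-H1-O3 measures 164° at the top. Ru6-N1 is 2.10 Å at the top, and O3-C4 is 1.33 Å at the top. In the arrangement computed, the aromatic ring on C4 faces the ring ligand of Ru6. No bond lengths are given for the start and the end, as too few were checked. The path runs through to the alcohol, and it is less sure that no ion pair, with the hydride alone moved, lies on the way behind a saddle point of its own. Only this step of the cycle was computed.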